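`CC(C)(C)O[C:9]1=[CH:5][CH2:4][N:1]=[N:3][C@H:7]1C>>CC(C)(C)O/[C:9](=[CH:7]\C)[CH:5]=[CH2:4].[N:3]#[N:1]`

`C[C@@H:7]1[N:3]=[N:1][CH2:4][CH:5]=[C:9]1Cl>>C/[CH:7]=[C:9](\Cl)[CH:5]=[CH2:4].[N:3]#[N:1]`

The two reactions shown share their class: either one, taken from left to right as drawn, is a retro-Diels-Alder loss of dinitrogen from a 3,6-dihydropyridazine to a diene.

Common to the tert-butoxy member and the chloro member is the kind of molecule on the left-hand side: a single six-membered ring with two adjacent nitrogen atoms and a methyl group on a ring carbon. By label, C7 carries the methyl group and is bonded to N3; N3 is double-bonded to N1; N1 is bonded to C4, a methylene carbon; C4 is bonded to C5; C5 is double-bonded to C9; and C9 is bonded back to C7. The right-hand side of each reaction holds two molecules, an open-chain diene and dinitrogen. Two bonds break, C7-N3 and C4-N1, and the ring is gone. C7-C9 rises to a double bond, and C5-C4 rises to a double bond. C9-C5 drops to a single bond. N1-N3 becomes the triple bond of dinitrogen. The one group that is changed stands on C9: tert-butoxy, bonded through its oxygen, in the tert-butoxy member, and chlorine in the chloro member. On the left-hand side C9 is a ring carbon next to C7, one of the two carbons that lose a bond to nitrogen. On the right-hand side the group sits on C9, an inner carbon of the diene, and C9 is an atom of both C7-C9 and C9-C5.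

One definition serves both members: right-hand side less left-hand side, taken between the separate, relaxed molecules of the two sides; lower means more negative or less positive, and a lower member is named only where the two differ by more than 1.0 kcal/mol; the level B3LYP-D3(BJ)/def2-SVP and the gas phase are common to the four reaction energies; reactants and products keep the structures optimised at B3LYP-D3(BJ)/def2-SVP, where their harmonic frequencies are computed as well; in the free energies the temperature is 298.15 K and each molecule is an ideal gas at 1 atm; one molecule ends as two in both reactions: translation and rotation are gained at the cost of vibration, a gain of entropy that the free energy counts and the electronic energy does not.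

Taken in electronic energy, the reaction energy is -30.3 kcal/mol in the tert-butoxy member's case and -33.9 kcal/mol in the chloro member's; the difference comes to 3.6 kcal/mol, and the lower value belongs to the chloro member.

In free energy the tert-butoxy member shows a reaction energy of -44.8 kcal/mol, the chloro member one of -49.0 kcal/mol, so that the chloro member lies 4.2 kcal/mol lower.

The difference, the chloro member's reaction energy less the tert-butoxy member's, is what a formal exchange would cost or give: the chloro member's reaction forwards together with the tert-butoxy member's backwards.

Between electronic energy and free energy the shifts in reaction energy are -14.5 kcal/mol for the tert-butoxy member, -15.1 kcal/mol for the chloro member: the difference goes from -3.6 kcal/mol to -4.2 kcal/mol, a change of 0.6 kcal/mol.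

From 253 reactions of this class 315 pairs were formed and counted: the median sizes are 14.8 kcal/mol for the shift of a reaction energy and 0.4 kcal/mol for the change of a difference; in eight pairs out of ten the change stays at 0.8 kcal/mol or less; for the 240 pairs that can be ranked in electronic energy, the ranking in free energy is the same in 216, reversed in none and too close to call in 24; that count includes this pair.

Given a further pair from this class, no correction is applied: the difference in electronic energy is taken over in free energy, and eight times out of ten that misses by 0.8 kcal/mol or less; the lower member stays the lower in 216 of 240 pairs that can be ranked; one reaction energy alone shifts by 14.8 kcal/mol in the median, at least double the 0.4 kcal/mol of a difference; whether the harmonic treatment is right in itself, these counts do not say.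

Carried over unchanged, this pair's difference would be off by 0.6 kcal/mol, within the 0.8 kcal/mol allowed; the chloro member stays the lower member, in electronic energy and in free energy.

How often such an estimate holds was counted on some computed cases of the class; for further cases it may hold less often.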